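The forecaster had no number from the calculation. What it could see was the drawing of the step: `[CH2:6]=[NH+:5][CH2-:1].C1C[CH:2]=[C:8](C2OCCO2)C1>>C1C[C@@H:2]2[CH2:6][NH:5][CH2:1][C@:8]2(C2OCCO2)C1`. The step drawn here, read from left to right, is a 1,3-dipolar cycloaddition of an azomethine ylide to an alkene. The ring that holds the reacting double bond sits under the dipole's middle atom, and the group on that ring's reacting carbon points away from that atom. Partner A is `[CH2:6]=[NH+:5][CH2-:1]`, which bears C1, N5 and C6, and partner B is `[CH:2]1=[C:8](C2OCCO2)CCC1`, which bears C2 and C8.

Read the drawing as a bench chemist would. N5 stands between the two carbon ends of partner A, C1 and C6. N5 carries the positive formal charge and C1 carries the negative one. Partner B is a five-membered carbon ring with its double bond between C2 and C8. C2 bears one hydrogen, and C8 bears a second five-membered ring, one with two oxygens on the carbon attached to C8. C6-C2 forms and C1-C8 forms, so a new five-membered ring with N5 in it closes onto the old carbon ring, and the two rings share C2 and C8. C8 ends up with four carbon neighbours, and N5 ends up as a neutral amine nitrogen. The product is `C1C[C@@H]2CNC[C@]2(C2OCCO2)C1`.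

The forecaster reasoned that a dipole with unsubstituted carbon ends should be very reactive. It reasoned that the acetal group on C8 should give the alkene no real activation. The forecaster expected a penalty for making the quaternary centre at C8 and for closing the fused bicycle, so the barrier should stand above that of a bare alkene. The forecaster reasoned that an approach to C8 must clear the acetal ring and the ring methylene, so C1-C8 should be the longer forming bond and C6-C2 the shorter one. The forecaster judged the step strongly exergonic because two single bonds replace a double bond and a charge-separated dipole. It concluded that the transition state should come early, with both forming bonds still long.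

The questions for the calculation are what the climb costs and what the top of it looks like. The energies come first. What follows is free energy (low modes after Grimme, 1 atm) at ωB97M-V/def2-TZVP on geometries from B3LYP-D3(BJ)/def2-SVP in the gas phase, with each barrier counted from the complex of the two partners, wherever nothing else is named. Across the whole step the calculation has a reaction energy of -62.6 kcal/mol in free energy (low modes after Grimme, 1 atm) between the minima at the two ends of the path at ωB97M-V/def2-TZVP//B3LYP-D3(BJ)/def2-SVP in the gas phase. For the climb itself it gives a barrier that comes to 6.7 kcal/mol in free energy (low modes after Grimme, 1 atm) above the complex of the two partners at ωB97M-V/def2-TZVP//B3LYP-D3(BJ)/def2-SVP in the gas phase. The blind forecast of 15.0 kcal/mol for the barrier in free energy (low modes after Grimme, 1 atm) above the complex of the two partners at ωB97M-V/def2-TZVP//B3LYP-D3(BJ)/def2-SVP in the gas phase turned out 8.3 kcal/mol too high.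

Next come the distances. The optimised saddle point has C6-C2 at 2.47 Å at the transition state. The forecast of 2.20 Å for C6-C2 turned out 0.27 Å too short. The other forming bond stands at C1-C8 at 2.54 Å. The forecast of 2.45 Å for C1-C8 turned out 0.09 Å too short, which counts as a hit. The path ends with C6-C2 at 1.56 Å at the product end of the path and C1-C8 at 1.56 Å.

Distances alone leave open how much electron density has moved and how much bonding has changed. By bond order is meant the Wiberg bond order in the IAO basis, by charge the IAO charge, at B3LYP-D3(BJ)/def2-SVP. The frontier orbitals of the partners are a useful place to begin. Partner A shows the HOMO of partner A at -4.3 eV at B3LYP-D3(BJ)/def2-SVP and the LUMO of partner A at 0.1 eV at B3LYP-D3(BJ)/def2-SVP. Partner B shows the HOMO of partner B at -6.6 eV at B3LYP-D3(BJ)/def2-SVP and the LUMO of partner B at 0.3 eV at B3LYP-D3(BJ)/def2-SVP. The gap from the HOMO of partner A to the LUMO of partner B at B3LYP-D3(BJ)/def2-SVP, 4.7 eV, is smaller than the gap from the HOMO of partner B to the LUMO of partner A at B3LYP-D3(BJ)/def2-SVP, 6.7 eV. At the top of the climb, partner A has given up 0.13 e of charge at the transition state, and partner B has taken up 0.13 e of charge at the transition state.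

Now the bonds themselves. The old framework of the two partners shows a C2-C8 bond order of 1.61 at the transition state, with a C6-N5 bond order of 1.35 and an N5-C1 bond order of 1.35. The forming bonds show a C6-C2 bond order of 0.24 and a C1-C8 bond order of 0.21. C6-C2 has covered 22% of the way to its product bond order, and C1-C8 has covered 19% of the way to its product bond order. The two forming bonds have made 21% of their change in bond order on average. The calculation also assigns a synchronicity of 0.94 at the transition state. The path runs in one stage. On where this saddle point sits along the path, the blind forecast that the transition state would be early holds: the transition state is early.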